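On seeing `O=C1CC[N+:7](=[CH2:6])[N-:1]1.CN(C)[CH:2]=[CH2:5]>>CN(C)[C@@H:2]1[CH2:6][N:7]2CCC(=O)[N:1]2[CH2:5]1` the forecaster reasoned that the dimethylamino group would push electron density into the alkene. As drawn, from left to right, this step is a 1,3-dipolar cycloaddition of an azomethine imine to an alkene. Partner A is `[CH2:6]=[N+:7]1CCC(=O)[N-:1]1`, which bears N1, C6 and N7, and partner B is `[CH2:5]=[CH:2]N(C)C`, which bears C2 and C5.

What can be read off the drawing before anything else? C2 bears the dimethylamino group, and C5 is the methylene end of the alkene. C6 is the methylene end of partner A, and N1 sits in the ring between N7 and the carbonyl carbon. The new bonds C6-C2 and N1-C5 must form. C6-N7 drops to a single bond and C2-C5 drops to a single bond.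

What did the structures alone seem to promise? The forecaster expected the filled orbital of partner B to meet the empty orbital of partner A. The forecaster reasoned that a strongly donating partner B and a charge-separated partner A should leave a small orbital gap. The barrier above the complex should then stay below that of a cycloaddition between two neutral partners. And how far apart would the reacting atoms stand at the saddle point? The forecaster pictured C6-C2 as a partly formed bond driven by the electrophilic methylene carbon. N1-C5 was thought to stay long because it would join two electron-rich centres. The forecaster concluded that the transition state would keep the look of the reactants and lie early on the path.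

Each of these claims needs its own number. Energies are given in electronic energy at ωB97M-V/def2-TZVP//B3LYP-D3(BJ)/def2-SVP in the gas phase and a barrier is counted from the complex of the two partners, unless something else is named.

Is there any intermediate to reckon with? In the calculation, along the path the bonds change in one stage, and the saddle point carries a single imaginary frequency of 457i cm-1.

What separates the reacting atoms at that saddle point? The optimised structure has C6-C2 at 2.12 Å at the transition state. The forecast of 2.20 Å for C6-C2 is 0.08 Å longer than the calculated value and counts as a hit. The other forming bond appears as N1-C5 at 2.15 Å. The forecast of 2.50 Å for N1-C5 is 0.35 Å longer than the calculated value. How much stretch remains to be taken up from there? The product end supplies the reference, with C6-C2 at 1.55 Å at the product end of the path and N1-C5 at 1.44 Å.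

How high is the pass? On the geometries optimised at B3LYP-D3(BJ)/def2-SVP, the saddle point's and those of the minima on both sides, the barrier in electronic energy above the complex of the two partners in the gas phase comes to 22.7 kcal/mol at B3LYP-D3(BJ)/def2-SVP, 23.3 kcal/mol at B3LYP/6-31G(d), 23.8 kcal/mol at M06-2X/6-311+G(d,p), 20.2 kcal/mol at PBE0-D3(BJ)/def2-SVP and 24.5 kcal/mol at ωB97M-V/def2-TZVP. The blind forecast of 13.0 kcal/mol for the barrier in electronic energy above the complex of the two partners at ωB97M-V/def2-TZVP//B3LYP-D3(BJ)/def2-SVP in the gas phase lies 11.5 kcal/mol under the calculated value.

What lies beyond the pass? The path closes with a reaction energy of -29.0 kcal/mol between the minima at the two ends of the path, in electronic energy at ωB97M-V/def2-TZVP//B3LYP-D3(BJ)/def2-SVP in the gas phase.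

And what does each partner pay to reach the saddle point? The electronic distortion energy of partner A at B3LYP-D3(BJ)/def2-SVP in the gas phase, 18.5 kcal/mol, is larger than that of partner B, 13.1 kcal/mol. Against these costs stands an electronic interaction energy of -18.1 kcal/mol between the two distorted partners at the transition state at B3LYP-D3(BJ)/def2-SVP in the gas phase.

One question remains open: the place of the saddle point along the path, and that needs bond orders. Bond orders are Wiberg bond orders in the IAO basis and charges are IAO charges, at B3LYP-D3(BJ)/def2-SVP. The two forming bonds carry C6-C2 with a bond order of 0.44 at the transition state and N1-C5 with a bond order of 0.37. The two bonds drawn double in the partners stand with C6-N7 with a bond order of 1.31 and C2-C5 with a bond order of 1.42. As for progress, C6-C2 has covered 45% of the way to its product bond order, and N1-C5 has covered 37% of the way to its product bond order. On average the two forming bonds stand at 41% of their change in bond order. On the question of position along the path, the blind forecast that the transition state would be early does not hold: the transition state is central.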